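How high is the barrier of this step, and how far does the number differ from one level of theory to another?

Let us begin with the two bonds at stake in `C[N@@+:2](c1ccccc1)([CH2:9][C:5]#[CH:8])[O-:4]>>C[N:2](c1ccccc1)[O:4][CH:8]=[C:5]=[CH2:9]`: C8-O4 has to form and C9-N2 has to break. Read the left side atom by atom. N2 carries a formal positive charge and four groups: a methyl group, a phenyl ring, O4 with its formal negative charge, and C9, the methylene end of a three-carbon chain. C9 is joined to C5, and C5 is joined by a triple bond to C8, the terminal carbon. On the right side both formal charges are gone, and N2 keeps its methyl group, its phenyl ring and O4. The chain now hangs from O4 by its other end, C8. Along the chain, C5-C9 rises to a double bond and C8-C5 drops to a double bond.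

The step drawn here, read from left to right, is a [2,3] shift of propargylamine N-oxides to O-allenyl hydroxylamines.

The saddle point between these two structures and the minima on both sides were optimised at B3LYP-D3(BJ)/def2-SVP, and every other level here is a single point on those geometries. Two things are open. What does going from the geometry's own level to each of the others do to the barrier? And what do the barriers and the reaction energies come to at each level?

The level is B3LYP-D3(BJ)/def2-SVP in the gas phase, the energies are given in electronic energy and a barrier is counted from the reactant at its lowest located minimum, unless something else is named.

Begin with the level that changes only the basis set: with B3LYP-D3(BJ)/def2-SVP as the reference, B3LYP-D3(BJ)/def2-TZVP//B3LYP-D3(BJ)/def2-SVP gives a barrier, counted from the reactant at its lowest located minimum, that is 1.4 kcal/mol higher, in electronic energy in the gas phase. Next, take the level that keeps the basis set and has another functional: with B3LYP-D3(BJ)/def2-SVP as the reference, PBE0-D3(BJ)/def2-SVP//B3LYP-D3(BJ)/def2-SVP gives a barrier, counted from the reactant at its lowest located minimum, that is 2.9 kcal/mol higher, in electronic energy in the gas phase. Three levels remain, and they share one functional. The first of the three keeps the basis set of the geometry's own level: with B3LYP-D3(BJ)/def2-SVP as the reference, ωB97X-D/def2-SVP//B3LYP-D3(BJ)/def2-SVP gives a barrier, counted from the reactant at its lowest located minimum, that is 6.4 kcal/mol higher, in electronic energy in the gas phase. For the second of the three, with B3LYP-D3(BJ)/def2-SVP as the reference, ωB97X-D/6-311+G(d,p)//B3LYP-D3(BJ)/def2-SVP gives a barrier, counted from the reactant at its lowest located minimum, that is 8.5 kcal/mol higher, in electronic energy in the gas phase. The third of the three closes the set: with B3LYP-D3(BJ)/def2-SVP as the reference, ωB97X-D/def2-TZVP//B3LYP-D3(BJ)/def2-SVP gives a barrier, counted from the reactant at its lowest located minimum, that is 8.0 kcal/mol higher, in electronic energy in the gas phase.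

Now the barriers themselves, in the same order of levels. The step starts from the reference, a barrier that comes to 12.6 kcal/mol above the reactant at its lowest located minimum, in electronic energy at B3LYP-D3(BJ)/def2-SVP in the gas phase. Next stands a barrier that comes to 14.0 kcal/mol above the reactant at its lowest located minimum, in electronic energy at B3LYP-D3(BJ)/def2-TZVP//B3LYP-D3(BJ)/def2-SVP in the gas phase. Then comes a barrier that comes to 15.5 kcal/mol above the reactant at its lowest located minimum, in electronic energy at PBE0-D3(BJ)/def2-SVP//B3LYP-D3(BJ)/def2-SVP in the gas phase. The first of the three remaining levels yields a barrier that comes to 19.0 kcal/mol above the reactant at its lowest located minimum, in electronic energy at ωB97X-D/def2-SVP//B3LYP-D3(BJ)/def2-SVP in the gas phase. The second yields a barrier that comes to 21.1 kcal/mol above the reactant at its lowest located minimum, in electronic energy at ωB97X-D/6-311+G(d,p)//B3LYP-D3(BJ)/def2-SVP in the gas phase. The third yields a barrier that comes to 20.6 kcal/mol above the reactant at its lowest located minimum, in electronic energy at ωB97X-D/def2-TZVP//B3LYP-D3(BJ)/def2-SVP in the gas phase.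

What about the two ends of the path, the reactant and the product? Again the order of levels stays the same. The calculation starts with a reaction energy of -25.5 kcal/mol between the reactant and the product, each at its lowest located minimum, in electronic energy at B3LYP-D3(BJ)/def2-SVP in the gas phase. Next stands a reaction energy of -20.8 kcal/mol between the reactant and the product, each at its lowest located minimum, in electronic energy at B3LYP-D3(BJ)/def2-TZVP//B3LYP-D3(BJ)/def2-SVP in the gas phase. Then comes a reaction energy of -25.6 kcal/mol between the reactant and the product, each at its lowest located minimum, in electronic energy at PBE0-D3(BJ)/def2-SVP//B3LYP-D3(BJ)/def2-SVP in the gas phase. The first of the three remaining levels yields a reaction energy of -25.0 kcal/mol between the reactant and the product, each at its lowest located minimum, in electronic energy at ωB97X-D/def2-SVP//B3LYP-D3(BJ)/def2-SVP in the gas phase. The second yields a reaction energy of -17.9 kcal/mol between the reactant and the product, each at its lowest located minimum, in electronic energy at ωB97X-D/6-311+G(d,p)//B3LYP-D3(BJ)/def2-SVP in the gas phase. The third yields a reaction energy of -20.1 kcal/mol between the reactant and the product, each at its lowest located minimum, in electronic energy at ωB97X-D/def2-TZVP//B3LYP-D3(BJ)/def2-SVP in the gas phase.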